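The drawing comes first: `C1CC1[N+:9]#[C-:2].CS[c:11]1[n:10][n:8][c:1](SC)[n:6][n:4]1>>CS[C@@:11]12/[C:2](=[N:9]\C3CC3)[C@@:1](SC)([N:8]=[N:10]1)[N:6]=[N:4]2`. On the left, C2 is the terminal carbon of an isocyanide whose nitrogen, N9, carries a cyclopropyl ring. On the right stands a six-membered ring of C1, N6, N4, C11, N10 and N8, with a methylthio group on each of its two carbons, C1 and C11. Each of those carbons has two ring nitrogens as neighbours: N6 and N8 beside C1, N4 and N10 beside C11.

As drawn, from left to right, this step is a [4+1] cycloaddition of an isocyanide to a 1,2,4,5-tetrazine.

What has to change? Two bonds form, C2-C11 and C2-C1, and in the drawn product C2 bridges C1 and C11 and has a double bond to N9. N4-N6 rises to a double bond, and so does N8-N10. C11-N4, C11-N10, N6-C1 and C1-N8 each drops to a single bond.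

The drawing supplies no energy, so three questions stay open. How high is the saddle point? Does the product lie above or below the separated molecules? And how much of each answer depends on the level of theory? The saddle point and the minima on both sides were optimised at B3LYP-D3(BJ)/def2-SVP, and each other level here is a single point on those geometries.

The level is B3LYP-D3(BJ)/def2-SVP in the gas phase, the energies are given in electronic energy and a barrier is counted from the separated molecules, unless something else is named. For the height of the saddle point, the calculation finds a barrier of 14.7 kcal/mol above the separated molecules, in electronic energy at B3LYP-D3(BJ)/def2-SVP in the gas phase. Between the two sides of the step stands a -0.8 kcal/mol reaction energy between the separate, relaxed molecules of the two sides, in electronic energy at B3LYP-D3(BJ)/def2-SVP in the gas phase.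

Can one level be taken on trust? A sceptic asks the next level before answering. What does B3LYP/6-31G(d) make of this saddle point? It yields a barrier of 21.2 kcal/mol above the separated molecules, in electronic energy at B3LYP/6-31G(d)//B3LYP-D3(BJ)/def2-SVP in the gas phase. Put against the geometry's own level, from B3LYP-D3(BJ)/def2-SVP to B3LYP/6-31G(d)//B3LYP-D3(BJ)/def2-SVP the barrier, counted from the separated molecules, rises by 6.5 kcal/mol; both barriers are in electronic energy in the gas phase. For the two sides, this single point has a 3.3 kcal/mol reaction energy between the separate, relaxed molecules of the two sides, in electronic energy at B3LYP/6-31G(d)//B3LYP-D3(BJ)/def2-SVP in the gas phase.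

What of a further level, PBE0-D3(BJ)/def2-SVP? Here the saddle point stands at a barrier of 8.9 kcal/mol above the separated molecules, in electronic energy at PBE0-D3(BJ)/def2-SVP//B3LYP-D3(BJ)/def2-SVP in the gas phase. Again the shift has to be stated: from B3LYP-D3(BJ)/def2-SVP to PBE0-D3(BJ)/def2-SVP//B3LYP-D3(BJ)/def2-SVP the barrier, counted from the separated molecules, falls by 5.8 kcal/mol; both barriers are in electronic energy in the gas phase. The two sides are separated by a -10.4 kcal/mol reaction energy between the separate, relaxed molecules of the two sides, in electronic energy at PBE0-D3(BJ)/def2-SVP//B3LYP-D3(BJ)/def2-SVP in the gas phase.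

One level remains to be asked, M06-2X/def2-TZVP. Its single point brings a barrier of 19.6 kcal/mol above the separated molecules, in electronic energy at M06-2X/def2-TZVP//B3LYP-D3(BJ)/def2-SVP in the gas phase. The shift reads plainly enough: from B3LYP-D3(BJ)/def2-SVP to M06-2X/def2-TZVP//B3LYP-D3(BJ)/def2-SVP the barrier, counted from the separated molecules, rises by 4.9 kcal/mol; both barriers are in electronic energy in the gas phase. For the two sides of the step, the calculation ends with a 1.3 kcal/mol reaction energy between the separate, relaxed molecules of the two sides, in electronic energy at M06-2X/def2-TZVP//B3LYP-D3(BJ)/def2-SVP in the gas phase.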